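How does this step run, `C[C:3](C)([CH2:1]C1CCC1)[N+:9](=[O:2])[O-:4]>>C[C:3](C)=[CH:1]C1CCC1.[N:9](=[O:2])[OH:4]`, and how high is it?

Let us take it from the drawing, and keep one question in view: when H1 reaches O4, what is left of C3-N9?

The step drawn here, read from left to right, is a five-centre loss of nitrous acid from a nitroalkane.

Read the left side of the drawing first. C3 carries two methyl groups and the nitro group, which hangs on it through N9. C1 is the methylene carbon next to C3, and it bears H1 and the cyclobutyl group. The cyclobutane ring has four carbons. On the right side, the former H1 sits on O4, and the alkene links C1 and C3. So H1-O4 forms, H1-C1 breaks and C3-N9 breaks, and C1-C3 rises to a double bond.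

Two questions are open now. Does the path pause at an intermediate between these changes? And how do the two bonds at H1 move relative to each other? In the calculation, the path runs in one stage, and along the path H1-C1 and H1-O4 change together.

Now the geometry. The reactant has H1-C1 at 1.10 Å at the reactant end of the path and C3-N9 at 1.55 Å. The optimised saddle point has H1-O4 at 1.29 Å and H1-C1 at 1.34 Å and C3-N9 at 2.31 Å at the transition state, and it carries a single imaginary frequency of 1291i cm-1. Which of these stretches belong to that mode? H1-O4 makes up 50% of the stretching of the three forming and breaking bonds in the imaginary mode, H1-C1 makes up 50% of the stretching of the three forming and breaking bonds in the imaginary mode, and C3-N9 makes up 0% of the stretching of the three forming and breaking bonds in the imaginary mode.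

How far has each bond come? Bond orders give us a scale for that, and the bond orders are of Wiberg's kind, in the IAO basis and the charges are IAO charges, at B3LYP-D3(BJ)/def2-SVP. On that scale, H1-O4 stands at 51% of its change in bond order at the transition state, and H1-C1 stands at 57% of its change in bond order. C3-N9 stands at 78% of its change in bond order. Comparing the two breaking bonds directly, the bond order of H1-C1 at the transition state, 0.43, is larger than that of C3-N9, 0.18. Where does that place the structure between reactant and product? The three forming and breaking bonds have made 62% of their change in bond order on average at the transition state, and this is a late transition state.

What of the other bonds around the reacting atoms? The saddle point has a C1-C3 bond order of 1.38 at the transition state, an N9-O4 bond order of 1.33 and an N9-O2 bond order of 1.69.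

And where does charge shift as H1 leaves C1? H1 carries a charge of 0.14 e on H1 at the reactant end of the path, against a charge of 0.28 e on H1 at the transition state. N9 carries a charge of 0.54 e on N9 at the reactant end of the path, against a charge of 0.26 e on N9 at the transition state.

That leaves the energy. Unless something else is named, barriers are counted from the minimum at the reactant end of the path and given in free energy (harmonic, 1 M), in the gas phase, at ωB97X-D/def2-TZVP//B3LYP-D3(BJ)/def2-SVP. The climb to this saddle point comes out as a barrier of 40.0 kcal/mol at ωB97X-D/def2-TZVP//B3LYP-D3(BJ)/def2-SVP in the gas phase, in free energy (harmonic, 1 M), above the minimum at the reactant end of the path. Where does the step end? It closes with a 9.4 kcal/mol reaction energy at ωB97X-D/def2-TZVP//B3LYP-D3(BJ)/def2-SVP in the gas phase, in free energy (harmonic, 1 M), between the minima at the two ends of the path.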